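Which bonds have to be broken and made to get from left to right in `F[C:5]1=[C:8](Cl)[C@@H:1]2CC[C@H:6]1[C:7]2=[O:9]>>[O+:9]#[C-:7].F[C:5]1=[CH:6]CC[CH:1]=[C:8]1Cl`, and how high is the barrier?

As drawn, from left to right, this step is a cheletropic loss of carbon monoxide from a cyclic ketone to a diene.

Two bonds have to break: C6-C7 and C1-C7. These are the two single bonds that hold the carbonyl carbon C7 in the ketone, so let us see what they tie together. The ketone is bicyclic: a six-membered carbon ring runs through C1, C8, C5, C6 and two methylene carbons, and C7 spans that ring as a one-atom bridge between C1 and C6. C1 and C6 each bear one hydrogen. C5 bears fluorine, C8 bears chlorine, and C5 and C8 share the one carbon-carbon double bond of the ketone. C7 carries O9 and its two ring neighbours, C1 and C6.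

No bond forms between atoms that stand apart in the ketone; the remaining changes are changes of order among bonds already there. C6-C5 rises to a double bond, and C8-C1 rises to a double bond. C5-C8 drops to a single bond. C7-O9, a double bond in the ketone, is drawn as a triple bond in the departing carbon monoxide, with a formal positive charge on O9 and a formal negative charge on C7.

The diene keeps the six-membered ring, and what is new in it are the two double bonds: C5 with its fluorine and C6 with its hydrogen at one, C8 with its chlorine and C1 with its hydrogen at the other.

Counted from the reactant at its lowest located minimum: electronic energies, gas phase, geometries from B3LYP-D3(BJ)/def2-SVP throughout. +3.1 kcal/mol: by so much this step's barrier moves from B3LYP-D3(BJ)/def2-SVP, 33.2 kcal/mol, to ωB97M-V/def2-TZVP, 36.3 kcal/mol. Over 378 steps of the class, computed alike, that change has a median of +2.5 kcal/mol; its middle eight tenths run from +1.2 kcal/mol to +3.4 kcal/mol: this step lies inside that span. What to allow for on a next step of this class computed alike: 1.3 kcal/mol around the barrier at B3LYP-D3(BJ)/def2-SVP with the class's median added, as in eight of ten or more of these steps. On this step itself 33.2 kcal/mol with the median added gives 35.7 kcal/mol, 0.6 kcal/mol from the 36.3 kcal/mol at ωB97M-V/def2-TZVP: within that allowance.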